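Let us put both structures on the board, `C[CH:9]([OH:2])[CH:7]=[C:3]=N` on the left and `[H]/N=[C:3]([OH:2])/[CH:7]=[CH:9]/C` on the right, and read what stands around the reacting atoms. C9 carries a methyl group, a hydrogen and the hydroxyl oxygen O2. Its neighbour C7 carries one hydrogen and is doubly bonded to C3. C3 in turn is doubly bonded to a terminal nitrogen that bears one hydrogen, so C3 is the middle atom of a cumulated pair of double bonds. In the product the hydroxyl group sits on C3, the nitrogen is still doubly bonded to C3, and the carbon-carbon double bond now lies between C9 and C7.

We list the changes as drawn. O2-C3 forms. C9-O2 breaks. C7-C3 drops to a single bond. C9-C7 rises to a double bond. The hydroxyl group keeps its hydrogen and moves as a whole from one end of the three-carbon chain to the other. At the transition state the reacting atoms O2, C9, C7 and C3 form a ring of four atoms.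

What do we want to know? Where on the path does the transition state lie? How far have the two bonds to oxygen come there? How high is the climb? And does the path have one stage or several?

We need conventions for what comes next: the bond orders are of Wiberg's kind, in the IAO basis, and the level is B3LYP-D3(BJ)/def2-SVP in the gas phase and the energies are given in electronic energy, unless something else is named; a barrier is counted from the minimum at the reactant end of the path.

On the last question, the calculation finds that the path has a single stage.

Now we walk from the reactant end and stop at the top of the profile, where the thing to look at is oxygen between its two carbons: at 46% of the stretch of the path in which the bonds change the electronic energy at B3LYP-D3(BJ)/def2-SVP in the gas phase is 51.7 kcal/mol above the minimum at the reactant end of the path, with O2-C3 at 1.82 Å (bond order 0.49), C9-O2 at 1.92 Å (0.49). This stop is the saddle point itself, as the transition state comes at 46% of the stretch of the path in which the bonds change. On its position, judged by how far the bond changes have come, the transition state is central. For the two bonds to oxygen, C9-O2 and O2-C3 are about equally far along at the transition state.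

How high is that, stated as a barrier? The path's own value is a barrier of 51.7 kcal/mol in electronic energy above the minimum at the reactant end of the path at B3LYP-D3(BJ)/def2-SVP in the gas phase. A single-point energy on the same geometries yields a barrier of 54.2 kcal/mol in electronic energy above the minimum at the reactant end of the path at ωB97M-V/def2-TZVP//B3LYP-D3(BJ)/def2-SVP in the gas phase.

We go on toward the product end. The thing to watch next is again the pair of distances from O2, one to the carbon it leaves and one to the carbon it joins, along with the energy at that place. Where do the atoms stand on the far side of the top? In the computed path, at 74% of the stretch of the path in which the bonds change the electronic energy at B3LYP-D3(BJ)/def2-SVP in the gas phase is 31.9 kcal/mol above the minimum at the reactant end of the path, with O2-C3 at 1.57 Å (bond order 0.83), C9-O2 at 2.17 Å (0.10).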